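What did the forecaster have to work with? Only the drawn structures, the list of bonds that change, the level and the medium. It saw no computed number. I start from the same place.

I read the structures. Partner A is `[CH2:4]=[N+:6](C)[N-:1]C(=O)C(F)(F)F`, which bears N1, C4 and N6, and partner B is `[CH:7]#[CH:5]`, which bears C5 and C7. In partner A, N6 carries a methyl group and a formal positive charge, and it is drawn with a double bond to the methylene carbon C4. N1 carries the formal negative charge and the trifluoroacetyl group. Partner B is a bare alkyne with two equivalent carbons. The whole change is `C[N+:6](=[CH2:4])[N-:1]C(=O)C(F)(F)F.[CH:7]#[CH:5]>>C[N:6]1[CH2:4][CH:7]=[CH:5][N:1]1C(=O)C(F)(F)F`. C4-C7 forms. N1-C5 forms. The product `CN1CC=CN1C(=O)C(F)(F)F` is a five-membered ring.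

Now the forecast. The forecaster reasoned that the trifluoroacetyl group pulls electron density from N1 and makes the dipole less nucleophilic. It reasoned that the alkyne has no directing group, so that any unevenness would have to come from the dipole. The forecaster thought of C4 as the more electron-deficient end, and it expected the carbon-carbon contact to be the shorter of the two. It expected the nitrogen-carbon contact to be the longer one, since N1 was thought to be deactivated by the acyl group. For the barrier, the forecaster argued that assembling the two partners costs entropy and that the alkyne should be a poor reaction partner. The forecaster judged that both new bonds would still be remote from their final lengths at the saddle point. It expected a reaction that releases a good deal of energy, and it concluded that the transition state would be early.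

I turn to the calculation, geometry before energy. I take the carbon-carbon contact. The optimised saddle point has C4-C7 measuring 2.12 Å at the transition state. The forecast of 2.20 Å for C4-C7 was 0.08 Å too long, which counts as a hit. For reference, the ring ends with C4-C7 measuring 1.51 Å at the product end of the path.

I move to the nitrogen end. Here the saddle point shows N1-C5 measuring 2.41 Å at the transition state. On this distance, the forecast of 2.40 Å for N1-C5 was 0.01 Å too short, which counts as a hit. In the finished ring I find N1-C5 measuring 1.41 Å at the product end of the path.

How far have the bonds come? I need a convention for that: bond orders are Wiberg bond orders in the IAO basis and charges are IAO charges, at B3LYP-D3(BJ)/def2-SVP. With it, C4-C7 has made 37% of its change in bond order at the transition state. Likewise, N1-C5 has made 19% of its change in bond order. The sequence is stated plainly: along the path N1-C5 lags behind C4-C7. I also note that along the path the bonds change in one stage. For the pair, the two forming bonds have made 28% of their change in bond order on average at the transition state. As for where the saddle point sits, the blind forecast that the transition state would be early holds: the transition state is early.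

Now the energies. The convention comes in once: energies are given in free energy (low modes after Grimme, 1 atm) at ωB97M-V/def2-TZVP//B3LYP-D3(BJ)/def2-SVP in the gas phase, unless something else is named, and a barrier is counted from the complex of the two partners. I look at what it costs to bring the two partners into shape. The 14.5 kcal/mol of electronic energy to distort partner A, the 8.0 kcal/mol of electronic energy to distort partner B and the electronic interaction energy of -17.1 kcal/mol between them add up to the barrier of 5.4 kcal/mol in electronic energy above the separated molecules at B3LYP-D3(BJ)/def2-SVP in the gas phase. Between the two costs, the electronic distortion energy of partner B at B3LYP-D3(BJ)/def2-SVP in the gas phase, 8.0 kcal/mol, is smaller than that of partner A, 14.5 kcal/mol.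

I check the far end of the path. The ring closure comes with a reaction energy in free energy (low modes after Grimme, 1 atm) between the minima at the two ends of the path at ωB97M-V/def2-TZVP//B3LYP-D3(BJ)/def2-SVP in the gas phase that comes to -47.6 kcal/mol.

The climb is what remains. The calculation finds a barrier in free energy (low modes after Grimme, 1 atm) above the complex of the two partners at ωB97M-V/def2-TZVP//B3LYP-D3(BJ)/def2-SVP in the gas phase that comes to 17.4 kcal/mol. Against that number, the blind forecast of 22.0 kcal/mol for the barrier in free energy (low modes after Grimme, 1 atm) above the complex of the two partners at ωB97M-V/def2-TZVP//B3LYP-D3(BJ)/def2-SVP in the gas phase was 4.6 kcal/mol too high.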